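`[Pd+:2]<-1<-2([c:1]3sc(c(/C(CSc4c5ccccc5ccc4)=N/O)c3)Cl)(<-[P:3](C)(C)c3ccccc3[P:4]1(C)C)<-[CH2:5]=[CH2:6]2`

Begin with the groups next to the metal: Pd2 holds the thiophene carbon C1, the alkene carbons C5 and C6, and the phosphorus atoms P3 and P4. Here is the step, start and end: `[Pd+:2]<-1<-2([c:1]3sc(c(/C(CSc4c5ccccc5ccc4)=N/O)c3)Cl)(<-[P:3](C)(C)c3ccccc3[P:4]1(C)C)<-[CH2:5]=[CH2:6]2>>[Pd+:2]<-12<-3(<-[c:1]4([CH2:6][CH2:5]2)[cH]1c(c(s4)Cl)/C(CSc1c2ccccc2ccc1)=N/O)<-[P:3](c1c([P:4]3(C)C)cccc1)(C)C`. Arrows mark ligand atoms that lend electrons to the metal, and neighbouring carbons with arrows are held side-on as one unit. In the starting complex Pd2 bears bis(dimethylphosphino)benzene. The thiophene ring carries chlorine on the other carbon bonded to sulfur, and the carbon beside that one bears an oxime side chain ending in a naphthylthio group. What happens here is the shift of an aryl carbon from cationic palladium to a bound alkene. Which bonds take part? In the drawing C1-C6 forms while Pd2-C6 breaks, Pd2-C1 loosens, Pd2-C5 becomes a full single bond and C5-C6 drops from a double to a single bond. Both geometries and energies were produced by a neural network potential named OrbMol v2. The whole is a singly charged cation, treated without a counterion. What lies across the metal from what? On Pd2, C1 lies opposite P4 at the start and C5 opposite P3 at the end, and no rearranged form was computed. At the start the alkene already lies near the plane of the other ligands, and the cost of turning it from an upright form is not counted. At the end, Pd2, C5, C6 and C1 form a ring. And where does the thiophene ring finish? The ring that moved stays on Pd2 at the end, side-on through C1 and its neighbour.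

The forecaster was given the structures, the type of step, the method and a remark on the start, but no number. The forecaster read a cationic centre held by a rigid, strongly donating chelate, with the aryl and the alkene already neighbours and little rotation needed to reach the saddle point. The positive charge made the alkene a good electrophile, and C1, next to sulfur, looked like a fairly electron-rich migrating group whose ring π system could lean towards C6 as it moved. That made aryl migration easier than alkyl migration, while the chloro group and the bulky side chain, on the far side of the ring, were taken to have little electronic effect. Against this, the forecaster weighed the strong bond from the metal to C1 and the firm hold of the chelated metal on the alkene, and it judged the barrier moderate instead of very small. At the saddle point the new bond seemed well formed, while the bond from the metal to C1 stretched only a little, as C1 stayed in contact with the metal. The forecaster reasoned that a π bond was becoming a carbon–carbon σ bond and that the side-on hold of the ring recovered part of the lost alkene attachment, and it expected a clearly exothermic step.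

What did the calculation find for the new bond? In the reactant form C1-C6 is 2.77 Å, at the saddle point 2.02 Å, in the product form 1.51 Å. The forecast of 1.99 Å for C1-C6 at the saddle turned out 0.03 Å too short. And for the bond to the migrating carbon? In the reactant form Pd2-C1 is 2.05 Å, at the saddle point 2.11 Å, and the forecast of 2.11 Å for Pd2-C1 in the transition state met the computed value. Pd2-C6 runs from 2.35 Å through 2.39 Å at the saddle point to 2.76 Å. C5-C6 runs from 1.36 Å in the reactant form to 1.42 Å at the transition state and to 1.52 Å in the product form, and Pd2-C5 is 2.13 Å at the transition state and 2.08 Å in the product form. On the chelate, Pd2-P4 is 2.33 Å in the reactant form, 2.27 Å in the transition state and 2.22 Å in the product form, and Pd2-P3 moves from 2.26 Å in the reactant form to 2.29 Å in the transition state and to 2.36 Å in the product form. OrbMol v2 approximates ωB97M-V/def2-TZVPD, and a small network taught at that level on like steps corrected the electronic energies. What does the step cost? Barriers are counted from the starting minimum, in gas-phase electronic energy. The calculation yields an 11.5 kcal/mol barrier. One starting conformer stands behind the barrier. The forecast of 15.0 kcal/mol for the barrier ended up 3.5 kcal/mol too high. The step ends 13.4 kcal/mol below its start, which leaves a return barrier of 24.9 kcal/mol. The guess for end minus start, -13.0 kcal/mol, was 0.4 kcal/mol too high.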